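A: The forecaster had the structures, the bonds that change, the level and the medium. What it lacked was every number of the calculation. Here is what it was shown: `CC[C:4](=[O:5])/[CH:9]=[C:3](/C)[O:6][C:8](=O)c1ccccn1>>CC/[C:4]([O:5][C:8](=O)c1ccccn1)=[CH:9]/[C:3](C)=[O:6]`

B: What kind of step is that?

A: The step drawn here, read from left to right, is a 1,5-shift of an acyl group between the two oxygens of an enol ester of a 1,3-dicarbonyl compound.

B: Read the drawing for me. Which atoms are involved?

A: C8 is the carbonyl carbon of an acyl group that carries a pyridine ring. On the left it is bonded to O6, and O6 sits on C3, which also bears a methyl group. C3 is double-bonded to C9, and C9 is joined to C4, which bears an ethyl group and the carbonyl oxygen O5. On the right O5-C8 forms and O6-C8 breaks. C3-O6 rises to a double bond and C4-C9 rises to a double bond, while O5-C4 and C9-C3 each drop to a single bond.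

B: What would somebody make of that with only the drawing?

A: The forecaster reasoned that reactant and product were positional isomers differing only in which carbon bore the ester. It concluded that the step should be essentially thermoneutral. It expected a central transition state with O5-C8 and O6-C8 close in length. It pictured C8 bound to both oxygens at that point. The forecaster reasoned that the ethyl-bearing carbon would stabilise the enol ester slightly better. It thought that the forming bond might be a shade longer than the breaking one. It expected the pyridine ring to keep the acyl carbon electrophilic. The forecaster argued that this carbon, a preorganised cyclic arrangement and conjugation through the chain should ease the shift.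

B: Begin with the bond that has to break.

A: The optimised structures have O6-C8 measuring 1.37 Å at the reactant end of the path and O6-C8 measuring 1.67 Å at the transition state. The forecast of 1.95 Å for O6-C8 was 0.28 Å too long.

B: And its partner on the other oxygen?

A: Here the calculation has O5-C8 measuring 1.37 Å at the product end of the path and O5-C8 measuring 1.67 Å at the transition state. The forecast of 1.99 Å for O5-C8 was 0.32 Å too long. O5-C8 at the transition state, 1.67 Å, and O6-C8, 1.67 Å, are about the same.

B: How far have the bonds come at the saddle point?

A: Bond orders are Wiberg bond orders in the IAO basis and charges are IAO charges, at B3LYP-D3(BJ)/def2-SVP. At C8 the calculation shows O5-C8 with a bond order of 0.54 at the transition state and O6-C8 with a bond order of 0.54. Along the chain stand C4-C9 with a bond order of 1.36 and C9-C3 with a bond order of 1.36. Beside them come C3-O6 with a bond order of 1.38 and O5-C4 with a bond order of 1.38. O5-C8 has made 53% of its change in bond order, and O6-C8 has made 47% of its change in bond order. On average the two forming and breaking bonds stand at 50% of their change in bond order. The blind forecast that the transition state would be central holds: the transition state is central.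

B: Does the path pause anywhere?

A: The path runs in one stage.

B: Then the energies.

A: The level is ωB97M-V/def2-TZVP//B3LYP-D3(BJ)/def2-SVP in the gas phase and the energies are given in free energy (low modes after Grimme, 1 atm), unless something else is named; a barrier is counted from the minimum at the reactant end of the path. Across the whole step the calculation has a reaction energy in free energy (low modes after Grimme, 1 atm) between the minima at the two ends of the path at ωB97M-V/def2-TZVP//B3LYP-D3(BJ)/def2-SVP in the gas phase that comes to 0.5 kcal/mol.

B: And how high is the climb?

A: The climb comes out as a 14.3 kcal/mol barrier in free energy (low modes after Grimme, 1 atm) above the minimum at the reactant end of the path at ωB97M-V/def2-TZVP//B3LYP-D3(BJ)/def2-SVP in the gas phase. The blind forecast of 22.0 kcal/mol for the barrier in free energy (low modes after Grimme, 1 atm) above the minimum at the reactant end of the path at ωB97M-V/def2-TZVP//B3LYP-D3(BJ)/def2-SVP in the gas phase was 7.7 kcal/mol too high.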